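`C1C[N+:9]([O-:6])=[CH:4]C1.c1coc([C:8]#[CH:3])n1`

What does exchanging the group on the alkyne carbon C8, oxazol-2-yl in one member and cyanomethyl in the other, do to the cycloaddition of a five-membered cyclic nitrone?

The oxazol-2-yl member is drawn as `C1C[N+:9]([O-:6])=[CH:4]C1.c1coc([C:8]#[CH:3])n1>>c1coc([C:8]2=[CH:3][C@H:4]3CCC[N:9]3[O:6]2)n1`, the cyanomethyl member as `C1C[N+:9]([O-:6])=[CH:4]C1.N#CC[C:8]#[CH:3]>>N#CC[C:8]1=[CH:3][C@H:4]2CCC[N:9]2[O:6]1`. Both start from the nitrone `[O-:6][N+:9]1=[CH:4]CCC1`, in which C4 carries one hydrogen and is double-bonded to N9, and N9 bears O6. On the alkyne, C3 is the terminal carbon and C8 carries the group that varies. That group therefore stands directly on an atom that gains a bond. C4-C3 and O6-C8 form, C4-N9 drops to a single bond, C3-C8 drops from a triple to a double bond, and a new ring of five atoms closes onto the ring of the nitrone. The oxazole ring is attached to C8 through its carbon between ring nitrogen and ring oxygen. In the other member, a methylene separates the cyano group from C8.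

The forecaster reasoned that the methylene would insulate the cyano group from the triple bond. It reasoned that the oxazole ring would conjugate with that bond and lower the unoccupied orbital of the alkyne. It expected the nitrone oxygen to respond strongly to that orbital. The forecaster concluded that the oxazol-2-yl member would have the lower barrier by a stated margin.

What follows is electronic energy at ωB97M-V/def2-TZVP on geometries from B3LYP-D3(BJ)/def2-SVP in the gas phase, with each barrier counted from the separated molecules, wherever nothing else is named. As to the two barriers, the blind forecast that the oxazol-2-yl member would have the lower barrier does not hold: the barrier in electronic energy above the separated molecules at ωB97M-V/def2-TZVP//B3LYP-D3(BJ)/def2-SVP in the gas phase for the cyanomethyl member, 8.7 kcal/mol, is lower than that for the oxazol-2-yl member, 11.8 kcal/mol. The blind forecast of 2.0 kcal/mol for the gap by which the oxazol-2-yl member would lie below the other, both barriers taken in electronic energy above the separated molecules at ωB97M-V/def2-TZVP//B3LYP-D3(BJ)/def2-SVP in the gas phase, came out 5.1 kcal/mol too large. Stated as a difference between the members, the barrier in electronic energy above the separated molecules at ωB97M-V/def2-TZVP//B3LYP-D3(BJ)/def2-SVP in the gas phase of the oxazol-2-yl member lies 3.1 kcal/mol above that of the cyanomethyl member.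

Now the transition states, one bond at a time. Bond orders are Wiberg bond orders in the IAO basis, at B3LYP-D3(BJ)/def2-SVP. The varied group stands on C8. The bond to ask about next is O6-C8: the share of its change in bond order that O6-C8 has made at the transition state of the cyanomethyl member, 30%, is larger than that at the transition state of the oxazol-2-yl member, 22%. C3 is the neighbour of C8, and its new bond goes to C4: the share of its change in bond order that C4-C3 has made at the transition state of the oxazol-2-yl member, 40%, is larger than that at the transition state of the cyanomethyl member, 34%. Over both forming bonds, the mean share of their change in bond order that the two forming bonds have made at the transition state of the cyanomethyl member, 32%, and that at the transition state of the oxazol-2-yl member, 31%, are about the same. Within the oxazol-2-yl member, C4-C3 is further along than O6-C8 at the transition state of the oxazol-2-yl member. On how evenly the two bonds change, the synchronicity at the transition state of the oxazol-2-yl member, 0.70, is smaller than that at the transition state of the cyanomethyl member, 0.93. As for the position on the path, the transition state is early in both members.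

The step ends at `C1=C(c2ncco2)ON2CCC[C@H]12` in one member and at `N#CCC1=C[C@H]2CCCN2O1` in the other, and the reaction energy in electronic energy between the separate, relaxed molecules of the two sides at ωB97M-V/def2-TZVP//B3LYP-D3(BJ)/def2-SVP in the gas phase for the oxazol-2-yl member, -52.4 kcal/mol, is higher than that for the cyanomethyl member, -54.5 kcal/mol. Finally, for the method that produced the geometries, the barrier in electronic energy above the separated molecules at B3LYP-D3(BJ)/def2-SVP in the gas phase for the oxazol-2-yl member, 6.2 kcal/mol, is higher than that for the cyanomethyl member, 4.3 kcal/mol.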